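The bonds to be made and broken are read off the labelled atoms of the reaction as drawn: `CC(C)C=[C:8]=[O:2].CO[C:4](C)=[C:9]=O>>CO[C@@:4]1(C)/[C:8](=C/C(C)C)[O:2][C:9]1=O`. As drawn, from left to right, this step is a [2+2] cycloaddition of two ketenes to a 4-alkylidene beta-lactone (the diketene type).

Which bonds are new, and which are gone? Two bonds form, C4-C8 and C9-O2, and none breaks. C4-C9 drops to a single bond, and C8-O2 drops to a single bond.

What are the two molecules on the left? The isopropyl ketene has C8 as its central carbon, double-bonded to O2 and to a carbon bearing one hydrogen and an isopropyl group. The other ketene has C9 as its central carbon, double-bonded to C4 and to an oxygen without a label. C4 carries a methoxy group and a methyl group.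

What stands on the right? The single product holds a four-membered ring, a lactone. Its ring atoms are C4, C8, O2 and C9. C9 is the carbonyl carbon of the lactone, and O2 is the ring oxygen. C8 bears an exocyclic double bond to the carbon with the isopropyl group. C4 has four different neighbours: the methoxy oxygen, the methyl carbon, C8 and C9. It is drawn with one configuration, and the exocyclic double bond is drawn with one geometry.

Electronic energies in the gas phase are used throughout; reaction energies are differences between the separate, relaxed molecules of the two sides; the geometries come from B3LYP-D3(BJ)/def2-SVP and stay the same at both levels. From B3LYP-D3(BJ)/def2-SVP to B3LYP-D3(BJ)/def2-TZVP this step's reaction energy goes from -40.7 kcal/mol to -34.5 kcal/mol: a shift of +6.2 kcal/mol. For this class (134 counted steps), the shift has its median at +6.4 kcal/mol; +5.9 kcal/mol to +7.2 kcal/mol holds eight of ten; this step is among those counted and lies inside that span. Given a further step of the class, its reaction energy at B3LYP-D3(BJ)/def2-SVP plus 6.4 kcal/mol stands for the one at B3LYP-D3(BJ)/def2-TZVP, give or take 0.8 kcal/mol, that span's farthest reach from its median; that margin is on the change of level alone. For this step the rule yields -40.7 kcal/mol plus 6.4 kcal/mol, that is -34.3 kcal/mol; the value computed at B3LYP-D3(BJ)/def2-TZVP is -34.5 kcal/mol, 0.2 kcal/mol away, inside the margin. On the same geometries the more reliable ωB97M-V/def2-TZVP gives this step a reaction energy of -42.2 kcal/mol.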